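Start with what the drawing itself settles: `CC[N+:7](=[CH2:9])[O-:6].c1coc([C:4]#[CH:2])c1>>CC[N:7]1[CH2:9][CH:2]=[C:4](c2ccco2)[O:6]1`. The nitrone carbon C9 is a bare methylene end, N7 carries an ethyl group and the formal positive charge, and O6 carries the formal negative charge. On the alkyne, C2 bears a hydrogen and C4 bears the furan ring. As drawn, from left to right, this step is a 1,3-dipolar cycloaddition of a nitrone to an alkyne. Two bonds must form, C9-C2 and O6-C4, while C9-N7 drops to a single bond and C2-C4 drops from a triple to a double bond. The product holds a ring of five atoms: N7, C9, C2, C4 and O6.

What could be inferred from this alone? The forecaster reasoned that the alkyne would have to bend on the way up. It expected the bare methylene end to keep the barrier down. It expected a clearly downhill reaction moderated by the weak nitrogen-oxygen single bond of the ring. It reasoned that lost conjugation in the nitrone and the alkyne would moderate it further.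

How high is the barrier, then? A sceptic first asks for the terms of the count: here the level is ωB97M-V/def2-TZVP//B3LYP-D3(BJ)/def2-SVP in the gas phase, energies are told in electronic energy and a barrier is measured from the separated molecules, save where something else is named. The calculation gives a 13.3 kcal/mol barrier in electronic energy above the separated molecules at ωB97M-V/def2-TZVP//B3LYP-D3(BJ)/def2-SVP in the gas phase. On the height of this climb, the blind forecast of 14.0 kcal/mol for the barrier in electronic energy above the separated molecules at ωB97M-V/def2-TZVP//B3LYP-D3(BJ)/def2-SVP in the gas phase lies 0.7 kcal/mol over the calculated value and counts as a hit.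

Does that number survive a change in the kind of energy? Zero-point energy comes first, and with it stands a 14.3 kcal/mol barrier in electronic energy with zero-point energy above the separated molecules at ωB97M-V/def2-TZVP//B3LYP-D3(BJ)/def2-SVP in the gas phase. Enthalpy is the next kind to ask about, and it brings a 13.9 kcal/mol barrier in enthalpy above the separated molecules at ωB97M-V/def2-TZVP//B3LYP-D3(BJ)/def2-SVP in the gas phase.

The quantity that comes next is the difference between the saddle point and the starting state in which enthalpy and entropy both count at a given temperature and standard state.

For this quantity the calculation arrives at a 26.3 kcal/mol barrier in free energy (harmonic, 1 atm) above the separated molecules at ωB97M-V/def2-TZVP//B3LYP-D3(BJ)/def2-SVP in the gas phase. What do the low modes do to it? Their treatment after Grimme brings a 27.3 kcal/mol barrier in free energy (low modes after Grimme, 1 atm) above the separated molecules at ωB97M-V/def2-TZVP//B3LYP-D3(BJ)/def2-SVP in the gas phase. And the standard state? Here the two treatments stand at a 24.4 kcal/mol barrier in free energy (harmonic, 1 M) above the separated molecules at ωB97M-V/def2-TZVP//B3LYP-D3(BJ)/def2-SVP in the gas phase and a 25.4 kcal/mol barrier in free energy (low modes after Grimme, 1 M) above the separated molecules at ωB97M-V/def2-TZVP//B3LYP-D3(BJ)/def2-SVP in the gas phase.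

One assumption remains to be tested: must the count begin from molecules far apart? The two partners also form a complex at the reactant end of the path, and from there the climb is a 16.7 kcal/mol barrier in electronic energy above the complex of the two partners at ωB97M-V/def2-TZVP//B3LYP-D3(BJ)/def2-SVP in the gas phase. The same zero carries a 19.3 kcal/mol barrier in free energy (harmonic, 1 atm) above the complex of the two partners at ωB97M-V/def2-TZVP//B3LYP-D3(BJ)/def2-SVP in the gas phase. Counted from the complex of the two partners the barrier in electronic energy at B3LYP-D3(BJ)/def2-SVP in the gas phase is 5.2 kcal/mol higher than counted from the separated molecules. The depth of the complex is no sharp number here: in a double-zeta basis close partners borrow each other's basis functions, and that lowers both the complex and the transition state by a few kcal/mol against the separated molecules.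

Where does the step lead? The path ends with a reaction energy of -46.2 kcal/mol in electronic energy between the minima at the two ends of the path at ωB97M-V/def2-TZVP//B3LYP-D3(BJ)/def2-SVP in the gas phase. Beside it stands a reaction energy of -43.6 kcal/mol in electronic energy between the minima at the two ends of the path at B3LYP-D3(BJ)/def2-SVP in the gas phase. The free molecules give a reaction energy of -52.9 kcal/mol in electronic energy between the separate, relaxed molecules of the two sides at ωB97M-V/def2-TZVP//B3LYP-D3(BJ)/def2-SVP in the gas phase. The blind forecast of -38.0 kcal/mol for the reaction energy in electronic energy between the separate, relaxed molecules of the two sides at ωB97M-V/def2-TZVP//B3LYP-D3(BJ)/def2-SVP in the gas phase lies 14.9 kcal/mol over the calculated value.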